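`C=C=[CH:9]/[CH:2]=[N:8]/N`

C9-N8 has to form and C2-C9 has to break in `C=C=[CH:9]/[CH:2]=[N:8]/N>>[H]/[C-:2]=[N+:8](\N)[CH:9]=C=C`. This step is classed by the bonds that change in it: a carbon-nitrogen bond forms and a carbon-carbon bond breaks; the other members are steps that start from one molecule, taken from two public data sets and computed anew, that share this pattern. Membership goes by the changing bonds and by which of them share an atom, not by what else the molecule bears; the largest member has 10 non-hydrogen atoms.

The reactant is a hydrazone whose imine carbon carries an allene. It is one open chain of four carbons and two nitrogens, every atom drawn neutral. C2 is the imine carbon: it bears one hydrogen, a double bond to N8 and a single bond to C9. N8 bears that double bond and a single bond to the amino nitrogen, with its two hydrogens. C9 is the end of the allene joined to C2: it bears one hydrogen and a double bond to the central allene carbon, which in turn has a double bond to a methylene end. The two changing bonds share C9, and C2 and N8 are neighbours, so the allenyl group passes from C2 to the next atom along the chain in one step. In the product C9-N8 is the new bond: N8 now bears C2, C9 and the amino nitrogen and has a formal positive charge, and C2 bears its hydrogen and the double bond to N8 and has a formal negative charge.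

Geometries from B3LYP-D3(BJ)/def2-SVP; on them electronic energies in the gas phase, barriers from the minimum at the reactant end of the path. From B3LYP-D3(BJ)/def2-SVP to ωB97M-V/def2-TZVP this step's barrier goes from 83.6 kcal/mol to 80.6 kcal/mol: by -3.0 kcal/mol. That move has a median of -1.9 kcal/mol in its class (297 steps computed alike) and runs from -5.2 kcal/mol to +5.7 kcal/mol in eight of ten: this step lies inside that span. A median move of -1.9 kcal/mol is less than the scatter around it: the allowance counts for more than the median; for a next step of this class computed alike, add the class's median to its barrier at B3LYP-D3(BJ)/def2-SVP and allow 7.6 kcal/mol either way for the barrier at ωB97M-V/def2-TZVP: of the steps counted, eight of ten or more bear that out. If nothing is added, this step's barrier at B3LYP-D3(BJ)/def2-SVP is 3.0 kcal/mol off the one at ωB97M-V/def2-TZVP; the class's median added gives a sum of 81.7 kcal/mol, 1.1 kcal/mol away: within the allowance. This step is one of the 297 steps counted.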